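Start at the reactant end of the path. The left-hand structure is `[BH3-:8][O+:3]=[CH:4][C@H](C)Cl`: boron B8 sits on O3, O3 is doubly bonded to C4, and C4 carries one hydrogen plus a stereocentre bearing a chlorine and a methyl group. Formal charges as drawn: plus on O3, minus on B8. B8 has three hydrogens, and the one to keep track of is H8; the other two stay on boron throughout.

The whole step, with labels on the reacting atoms: `C[C@H](Cl)[CH:4]=[O+:3][BH3-:8]>>C[C@H](Cl)[CH2:4][O:3][BH2:8]`.

As drawn, from left to right, this step is a hydride shift from boron to carbon in the Lewis adduct of a borane and a carbonyl compound.

Now the right-hand side, atom by atom. C4 has four neighbours where it had three, and H8 is one of them. B8 has three neighbours where it had four: two hydrogens and O3. O3 still has two neighbours, B8 and C4. The formal charges are gone, so the right-hand structure is neutral as drawn, and the chlorine stays on its carbon. The drawing therefore asks for this: H8-C4 forms, B8-H8 breaks, and C4-O3 drops to a single bond. B8-O3 is drawn single on both sides.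

Conventions for these notes, stated once: energies are given in electronic energy at B3LYP-D3(BJ)/def2-SVP in the gas phase, unless something else is named, and a barrier is counted from the minimum at the reactant end of the path. Likewise, the bond orders are of Wiberg's kind, in the IAO basis.

On to the numbers. How high is the climb from the reactant end? The calculation finds a barrier in electronic energy above the minimum at the reactant end of the path at B3LYP-D3(BJ)/def2-SVP in the gas phase that comes to 15.0 kcal/mol. Beside it stands a barrier in electronic energy above the minimum at the reactant end of the path at ωB97M-V/def2-TZVP//B3LYP-D3(BJ)/def2-SVP in the gas phase that comes to 13.2 kcal/mol.

Where does the transition state lie? The transition state lies at 4% of the stretch of the path in which the bonds change.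

What kind of transition state is this, early or late? Judged by how far the bond changes have come at the transition state, 7% on average (under 40% early, over 60% late), the transition state is early; the per cent of the stretch says where it lies on the way, which is another measure.

One plain statement for the record: along the path the bonds change in one stage.

Next, walk along the path and keep both eyes on H8, the atom shared by the two drawn bond changes. Turning to the bonds at H8, at 23% of the stretch of the path in which the bonds change the electronic energy at B3LYP-D3(BJ)/def2-SVP in the gas phase is 13.1 kcal/mol above the minimum at the reactant end of the path, with H8-C4 at 1.78 Å (bond order 0.19), B8-H8 at 1.29 Å (0.70).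

C4 is the carbon that receives H8, and B8 is the boron that gives it up.

Staying with those same two bonds at H8, at 75% of that stretch the energy is -11.6 kcal/mol, with H8-C4 at 1.13 Å (bond order 0.80), B8-H8 at 1.78 Å (0.10).

At 75% of that stretch the path is not yet at its end: the energy there lies 30.3 kcal/mol above the minimum at the product end of the path. The whole step has a reaction energy of -41.9 kcal/mol in electronic energy between the minima at the two ends of the path at B3LYP-D3(BJ)/def2-SVP in the gas phase.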